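Notes to self on this cycloaddition pair. Start with the drawing. One molecule is `FC(F)(F)[C:1]#[N+:4][S-:9]`: the trifluoromethyl group sits on C1, C1 is triple-bonded to N4, and N4 carries S9 at the far end of the chain, with the formal charges on N4 and S9. The other is `C[C:2](c1cccnc1)=[CH2:5]`: C2 bears a methyl group and a pyridyl ring, and its double bond runs to C5, a bare methylene end. So one end of the alkene carries two groups and the other carries only hydrogens.

Both ends of the chain, C1 and S9, have to bond to the alkene, and there are two ways to pair them. Either pairing gives a five-membered ring. The substituted carbon at sulfur path pairs S9 with C2: `FC(F)(F)[C:1]#[N+:4][S-:9].C[C:2](c1cccnc1)=[CH2:5]>>C[C@@:2]1(c2cccnc2)[S:9][N:4]=[C:1](C(F)(F)F)[CH2:5]1`. Here C1-C5 and S9-C2 are the new bonds. The substituted carbon at carbon path swaps the partners: `FC(F)(F)[C:1]#[N+:4][S-:9].C[C:2](c1cccnc1)=[CH2:5]>>C[C@:2]1(c2cccnc2)[C:1](C(F)(F)F)=[N:4][S:9][CH2:5]1`. Here C1-C2 and S9-C5 are the new bonds. On both paths the alkene bond between C2 and C5 drops to a single bond, and C1-N4 goes from triple as drawn to double as drawn. The two products are isomers, differing in what sits next to sulfur: C2 with its methyl group and ring on one path, the methylene C5 on the other.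

What would one guess from the structures alone? The forecaster reasoned that the trifluoromethyl group would leave the dipole short of electrons. It reasoned that the filled alkene orbital would then interact mainly with the empty dipole orbital. It expected the larger lobes on C1 and on C5, which should pair C1 with C5 and S9 with C2. It argued that a carbon-carbon bond onto C2 would have to form next to the methyl group, the ring and the trifluoromethyl group at once. It argued that the longer carbon-sulfur bond would cope with that centre far better. The forecaster expected that the substituted carbon at sulfur path would have the lower barrier, and it guessed a size for the gap.

For the energies, the level is ωB97M-V/def2-TZVP//B3LYP-D3(BJ)/def2-SVP in the gas phase and the energies are given in electronic energy, unless something else is named; a barrier is counted from the separated molecules. The blind forecast that the substituted carbon at sulfur path would have the lower barrier holds: the barrier in electronic energy above the separated molecules at ωB97M-V/def2-TZVP//B3LYP-D3(BJ)/def2-SVP in the gas phase on the substituted carbon at sulfur path, 4.4 kcal/mol, is lower than that on the substituted carbon at carbon path, 5.8 kcal/mol. On the size of the gap, the blind forecast of 3.0 kcal/mol for the gap by which the substituted carbon at sulfur path would lie below the other, both barriers taken in electronic energy above the separated molecules at ωB97M-V/def2-TZVP//B3LYP-D3(BJ)/def2-SVP in the gas phase, came out 1.6 kcal/mol too large, which counts as a hit.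

In the calculation, the barrier in electronic energy above the separated molecules at ωB97M-V/def2-TZVP//B3LYP-D3(BJ)/def2-SVP in the gas phase of the substituted carbon at carbon path lies 1.4 kcal/mol above that of the substituted carbon at sulfur path. The substituted carbon at sulfur path is favoured over the substituted carbon at carbon path, of the paths computed.

Now the two products. The reaction energy in electronic energy between the separate, relaxed molecules of the two sides at ωB97M-V/def2-TZVP//B3LYP-D3(BJ)/def2-SVP in the gas phase on the substituted carbon at sulfur path, -59.5 kcal/mol, and that on the substituted carbon at carbon path, -59.2 kcal/mol, are about the same.

Then the transition states, and a note on the quantities used for them: the bond orders are of Wiberg's kind, in the IAO basis and the charges are IAO charges, at B3LYP-D3(BJ)/def2-SVP. The transition state is early in both paths. Bond by bond, C1-C5 stands at 28% of its change in bond order at the transition state of the substituted carbon at sulfur path, and S9-C2 stands at 15% of its change in bond order. Turning to the rival path, C1-C2 stands at 26% of its change in bond order at the transition state of the substituted carbon at carbon path, and S9-C5 stands at 28% of its change in bond order. At the transition state of the substituted carbon at carbon path, S9-C5 and C1-C2 are about equally far along.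

Now the atoms, starting at the dipole carbon. The charge on C1 at the transition state of the substituted carbon at sulfur path, 0.02 e, and that at the transition state of the substituted carbon at carbon path, 0.02 e, are about the same. For the alkene carbons the calculation has C5 with a charge of -0.31 e at the transition state of the substituted carbon at sulfur path and C2 with a charge of 0.06 e. On the other path one finds C5 with a charge of -0.28 e at the transition state of the substituted carbon at carbon path and C2 with a charge of 0.01 e. At the sulfur end, the charge on S9 at the transition state of the substituted carbon at carbon path, 0.11 e, is more positive than that at the transition state of the substituted carbon at sulfur path, 0.03 e.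

Does the charge on S9 go along with the barrier here?

In this pair the lower barrier in electronic energy above the separated molecules at ωB97M-V/def2-TZVP//B3LYP-D3(BJ)/def2-SVP in the gas phase goes with the less positive charge on S9 at the transition state.

One last look, at the geometry's own level. The barrier in electronic energy above the separated molecules at B3LYP-D3(BJ)/def2-SVP in the gas phase on the substituted carbon at sulfur path, -2.2 kcal/mol, is lower than that on the substituted carbon at carbon path, 0.9 kcal/mol.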